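Bonds to make and break, straight off `Cl[C:3]#[N+:4][O-:9].O=C(c1ccco1)[CH:7]=[CH2:8]>>O=C(c1ccco1)[C@@H:7]1[O:9][N:4]=[C:3](Cl)[CH2:8]1`: C3-C8 forms, O9-C7 forms, C3-N4 goes from triple to double, and C8-C7 drops to a single bond. As drawn, from left to right, this step is a 1,3-dipolar cycloaddition of a nitrile oxide to an alkene.

Now the atoms, one partner at a time. The nitrile oxide is a short chain: chlorine on C3, C3 triple-bonded to N4, N4 bonded to O9. As drawn, N4 carries the formal plus and O9 the formal minus. C3 and O9 are the two ends of the three-atom unit, and these are the atoms that get new partners. N4 in the middle keeps its two neighbours.

The alkene is a vinyl ketone, with C7 and C8 as the doubly bonded pair. C8 is a bare methylene end with two hydrogens. C7 carries one hydrogen and the ketone carbonyl. The carbonyl carbon in turn holds a furan ring, five atoms with one oxygen, attached through the ring carbon next to that oxygen.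

So, at the reacting atoms: chlorine on C3, the carbonyl group on C7, hydrogens alone on C8, and nothing beyond their bonding partners on N4 and O9.

The pairing as drawn: C3 goes to the methylene end C8, and O9 goes to C7, the carbon with the carbonyl group. Going round the product: C7, O9, N4, C3, C8, back to C7, a ring of five atoms. C3 keeps its chlorine and is double-bonded to N4. C8 is a ring methylene between C3 and C7. C7 keeps its hydrogen and the carbonyl group, and it is now a stereocentre, drawn with one configuration. O9-N4 is drawn single on both sides, and the formal charges are gone from the product. The ketone carbonyl and the furan ring are drawn unchanged from reactant to product. No bond comes apart completely in this step.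

At the saddle point, the reacting atoms C3, N4, O9, C7 and C8 form a ring of five atoms, and the ketone carbonyl is s-cis to the reacting double bond beside it. A path was followed from that saddle point down to both ends.

A bond's progress is the share made of its change in Wiberg bond order from end to end of the path; the energies, electronic, in the gas phase, at B3LYP-D3(BJ)/def2-SVP, count from the complex of the two partners. The step has a barrier of 7.2 kcal/mol and a reaction energy of -44.8 kcal/mol. The saddle point in numbers: C3-C8 2.26 Å (bond order 0.25) and O9-C7 2.51 Å (bond order 0.14). 20%: so far, on the mean, the two forming bonds have come at the saddle point; over 1,461 steps of the class, computed alike, the median is 26%, and the middle eight tenths run from 21% to 31%: this step lies at the lower edge of that span, within a point of its end. Up to a reaction energy of -34.6 kcal/mol, their median, these steps make up the more downhill half, with saddle points at a median of 24%; the other half at 29%: in this class the bonds have come less far at the saddle points of the more downhill steps; this step is of the more downhill half. Three classes computed alike, in the order of their median reaction energies, each with that median and with the median of how far the bonds have come at its saddle points: this step's class, 1,461 steps: -34.6 kcal/mol, 26%; a loss of carbon dioxide from a beta-lactone ([2+2] cycloreversion to an alkene), 142 steps: -14.7 kcal/mol, 59%; an ester pyrolysis (syn elimination of an acid from a carboxylic or carbonic ester), 54 steps: +9.6 kcal/mol, 53%. Eight of ten or more of the steps of this step's class keep within 5 points of its median; allow for as much on a next step of the class; less far the more downhill that next step is. For steps of this kind the more reliable ωB97M-V/def2-TZVP puts the reaction energy about 10 kcal/mol lower than B3LYP-D3(BJ)/def2-SVP does, which would make it about -55 kcal/mol for this step. At ωB97M-V/def2-TZVP the median reaction energy for this step's class would be about -45 kcal/mol in place of -34.6 kcal/mol.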